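Start with what is drawn. The diene `[CH2:6]=[CH:9]/[CH:2]=[CH:8]/F` carries a fluorine on its terminal carbon C8, and its other end, C6, is a plain methylene. The partner `O=C/[CH:3]=[CH:4]/Cl` has the aldehyde group on C3 and a chlorine on C4. C6-C3 forms and C8-C4 forms, so a six-membered ring closes, with fluorine and chlorine on neighbouring ring carbons and the aldehyde next to the chlorine-bearing carbon. The whole change reads `F/[CH:8]=[CH:2]/[CH:9]=[CH2:6].O=C/[CH:3]=[CH:4]/Cl>>O=C[C@@H:3]1[CH2:6][CH:9]=[CH:2][C@@H:8](F)[C@H:4]1Cl`. At the saddle point the reacting atoms make a ring of six atoms, and its shape is exo with the aldehyde s-cis.

How high is the climb? The forecaster reasoned that the aldehyde should make the reaction easier than for a plain alkene. It thought that the two halogens at C8-C4 and the exo arrangement would push the barrier up somewhat. For the reaction energy the forecaster reasoned that trading two pi bonds for two sigma bonds should release much energy, and it thought that the adjacent halogens in the product would trim the gain.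

A word on conventions: energies are given in electronic energy at ωB97M-V/def2-TZVP//B3LYP-D3(BJ)/def2-SVP in the gas phase, unless something else is named, and a barrier is counted from the separated molecules. For this saddle point the calculation gives a barrier in electronic energy above the separated molecules at ωB97M-V/def2-TZVP//B3LYP-D3(BJ)/def2-SVP in the gas phase that comes to 18.5 kcal/mol. On the height of the climb: the blind forecast of 23.0 kcal/mol for the barrier in electronic energy above the separated molecules at ωB97M-V/def2-TZVP//B3LYP-D3(BJ)/def2-SVP in the gas phase was 4.5 kcal/mol too high. Across the whole step there is a -45.8 kcal/mol reaction energy in electronic energy between the separate, relaxed molecules of the two sides at ωB97M-V/def2-TZVP//B3LYP-D3(BJ)/def2-SVP in the gas phase. The blind forecast of -36.0 kcal/mol for the reaction energy in electronic energy between the separate, relaxed molecules of the two sides at ωB97M-V/def2-TZVP//B3LYP-D3(BJ)/def2-SVP in the gas phase was 9.8 kcal/mol too high.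

From where is the barrier counted? The two partners can also meet in a complex, and with that as the starting point the same saddle point has a barrier in electronic energy above the complex of the two partners at ωB97M-V/def2-TZVP//B3LYP-D3(BJ)/def2-SVP in the gas phase that comes to 19.5 kcal/mol. At the level of the geometry itself, counted from the complex of the two partners the barrier in electronic energy at B3LYP-D3(BJ)/def2-SVP in the gas phase is 3.3 kcal/mol higher than counted from the separated molecules. The depth of the complex is no sharp number here: in a double-zeta basis close partners borrow each other's basis functions, and that lowers both the complex and the transition state by a few kcal/mol against the separated molecules.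

What do other levels make of the same geometries? Set side by side, with the saddle point and the minima on both sides kept as optimised at B3LYP-D3(BJ)/def2-SVP, the barrier in electronic energy above the separated molecules in the gas phase comes to 11.9 kcal/mol at B3LYP-D3(BJ)/def2-SVP, 17.6 kcal/mol at M06-2X/def2-TZVP, 16.2 kcal/mol at ωB97X-D/def2-SVP and 18.5 kcal/mol at ωB97M-V/def2-TZVP. Against the geometry's own level, going from B3LYP-D3(BJ)/def2-SVP to M06-2X/def2-TZVP//B3LYP-D3(BJ)/def2-SVP, in electronic energy in the gas phase, raises the barrier, counted from the separated molecules, by 5.8 kcal/mol. Likewise, going from B3LYP-D3(BJ)/def2-SVP to ωB97X-D/def2-SVP//B3LYP-D3(BJ)/def2-SVP, in electronic energy in the gas phase, raises the barrier, counted from the separated molecules, by 4.3 kcal/mol.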